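Three bonds have to break and two have to form. In `[CH2:3]([OH:6])[OH:5]` the bond C3-H3 breaks and the bond C3-O5 breaks. In `C[CH:1]=O` the bond H1-C1 breaks. The two freed hydrogen atoms join, so H1-H3 forms, and the hydroxyl oxygen moves to the carbonyl carbon, so O5-C1 forms.

What does that leave behind? The acyl carbon now carries a hydroxyl group, which gives `CC(=O)O`. The two hydrogen atoms leave as `[H][H]`. C3 keeps one hydrogen atom and O6, and the remainder is drawn with formal charges as `[H]/[C-]=[O+]\[H]`.

How are the reacting atoms arranged at the saddle point? C3, H3, H1, C1 and O5 form a ring of five atoms there.

Where do the geometries come from? The saddle point and the minima on both sides were optimised at B3LYP-D3(BJ)/def2-SVP in the gas phase, and each of the other levels is a single point on those geometries. One convention comes ahead of any energy: unless something else is named, an energy here is an electronic energy at B3LYP-D3(BJ)/def2-SVP in the gas phase, and a barrier is counted from the separated molecules.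

How much does the barrier move when the level is changed, and in which direction? The answers come level by level, starting with the one that differs from the geometry's own level only in name by the dispersion term.

For that level the calculation gives a shift: in electronic energy in the gas phase, the change from B3LYP-D3(BJ)/def2-SVP to B3LYP/def2-SVP//B3LYP-D3(BJ)/def2-SVP raises the barrier, counted from the separated molecules, by 5.1 kcal/mol.

What does the step to the remaining level do? According to the calculation, in electronic energy in the gas phase, the change from B3LYP-D3(BJ)/def2-SVP to M06-2X/def2-TZVP//B3LYP-D3(BJ)/def2-SVP raises the barrier, counted from the separated molecules, by 11.8 kcal/mol.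

How high, then, is the barrier at each of the three levels? The calculation shows that on the geometries optimised at B3LYP-D3(BJ)/def2-SVP, the saddle point's and those of the minima on both sides, the barrier in electronic energy above the separated molecules in the gas phase comes to 87.8 kcal/mol at B3LYP-D3(BJ)/def2-SVP, 92.8 kcal/mol at B3LYP/def2-SVP and 99.5 kcal/mol at M06-2X/def2-TZVP.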